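`O=[C:2]1[C@@H:1]2[CH:8]=[C:6](C(F)(F)F)[C@H:7]([O:4]1)[C:10](Br)=[CH:3]2>>O=[C:2]=[O:4].FC(F)(F)[c:6]1[cH:8][cH:1][cH:3][c:10](Br)[cH:7]1`

`C[C:6]1=[CH:8][C@@H:1]2[C:2](=O)[O:4][C@H:7]1[C:10](Br)=[CH:3]2>>C[c:6]1[cH:8][cH:1][cH:3][c:10](Br)[cH:7]1.O=[C:2]=[O:4]`

The two reactions shown share their class: either one, taken from left to right as drawn, is a retro-Diels-Alder loss of carbon dioxide from the bicyclic adduct of a 2-pyrone and an alkyne. In both the trifluoromethyl member and the methyl member, the left-hand side is one bicyclic molecule and the right-hand side is two molecules: carbon dioxide and a substituted benzene. On the left-hand side, the bridgehead carbons C1 and C7 are linked by three bridges: the lactone bridge of C2 and O4, the alkene bridge of C8 and C6, and the alkene bridge of C3 and C10, with bromine on C10. In both reactions C1-C2 and C7-O4 break, and C2 and O4 become part of carbon dioxide, where O4-C2 rises to a double bond. The carbons C1, C3, C10, C7, C6 and C8 form the six-membered benzene ring of the right-hand side, in which C1-C8, C1-C3, C6-C7 and C7-C10 gain double-bond character, while C8-C6 and C3-C10 lose double-bond character. The one changed group stands on C6: a trifluoromethyl group in the trifluoromethyl member, a methyl group in the methyl member. On the left-hand side C6 is an alkene carbon bonded to C7, which places the group next to an atom of the breaking bond C7-O4. On the right-hand side the group stands on the ring carbon C6, next to C7, which no longer bears O4.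

The level B3LYP-D3(BJ)/def2-SVP and the gas phase are common to the four reaction energies; the four numbers rest on the structures optimised at B3LYP-D3(BJ)/def2-SVP, on which the harmonic frequencies are computed at the same level; two reaction energies within 1.0 kcal/mol of each other are too close to call; otherwise the more negative one is named as the lower; both reaction energies are defined alike: the difference between the separate, relaxed molecules of the two sides, with the left-hand side subtracted; a molecule's zero-point-corrected energy takes in, beside the electronic energy, the energy that its harmonic vibrations keep at absolute zero. The trifluoromethyl member's reaction energy in electronic energy amounts to -49.0 kcal/mol, the methyl member's to -47.3 kcal/mol, so that the trifluoromethyl member lies 1.7 kcal/mol lower. For the reaction energy in the zero-point-corrected energy the calculation returns -51.2 kcal/mol for the trifluoromethyl member and -49.7 kcal/mol for the methyl member: a difference of 1.5 kcal/mol, and the trifluoromethyl member lies lower. The difference, the methyl member's reaction energy less the trifluoromethyl member's, is itself a reaction energy: that of a formal exchange, the methyl member's reaction run forwards and the trifluoromethyl member's run backwards. On going from electronic energy to the zero-point-corrected energy the reaction energy of the trifluoromethyl member shifts by -2.2 kcal/mol, the one of the methyl member by -2.4 kcal/mol; the difference reads +1.7 kcal/mol in electronic energy and +1.5 kcal/mol in the zero-point-corrected energy and so changes by 0.2 kcal/mol. From 245 reactions of this class 326 pairs were formed and counted: this change of the kind of energy shifts a reaction energy by 1.8 kcal/mol and the difference within a pair by 0.1 kcal/mol, median sizes; in eight pairs out of ten the difference changes by at most 0.2 kcal/mol; 247 pairs can be ranked in electronic energy, and in the zero-point-corrected energy the ranking is unchanged in 240, reversed in none and lost, as too close, in 7; that count includes this pair. For one more pair from the class, take the difference in the zero-point-corrected energy to be its value in electronic energy: within 0.2 kcal/mol of that value eight times out of ten; the lower member stays the lower in 240 of 247 pairs that can be ranked; for a single reaction energy the median shift is 1.8 kcal/mol, two times the difference's 0.1 kcal/mol or more; the counts compare one setting with the other and give no verdict on the harmonic treatment. In this pair the difference changes by 0.2 kcal/mol, within the rule's 0.2 kcal/mol; the trifluoromethyl member stays the lower member, in electronic energy and in the zero-point-corrected energy.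

How often such an estimate holds was counted on some computed cases of the class; for further cases it may hold less often.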